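Bonds to make in `C[C:4]1=[N+:3]([O-:6])CCC1.CS[C:7]#[C:2]C>>CS[C:7]1=[C:2](C)[C@:4]2(C)CCC[N:3]2[O:6]1`: C4-C2 forms, joining the nitrone's methyl-bearing ring carbon to the methyl-bearing end of the alkyne, and O6-C7 forms, joining the nitrone's oxygen to the sulfur-bearing end of the alkyne. In the same step C4-N3 drops to a single bond, and C2-C7 goes from triple to double. Now the partners. The nitrone is a five-membered ring: N3, C4 and a chain of three methylene carbons running from C4 back to N3. C4 carries a methyl group outside the ring. N3 has the formal positive charge, and O6, attached to N3 outside the ring, has the formal negative one. The alkyne is internal, with no hydrogen on either end: C2 bears a methyl group, and C7 bears a methylthio group through its sulfur. The product's new ring has five atoms, C4, C2, C7, O6 and N3; it holds the product's one double bond and shares C4-N3 with the old ring. The formal charges are gone, C4 is now a saturated stereocentre, and O6 links N3 to C7.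

57 reactions that we have computed ourselves make up a card (a summary in numbers, counted over reactions of one class) of this reaction's class: each is, as drawn, a 1,3-dipolar cycloaddition of a nitrone to an alkyne; without exception they pair a nitrone with a disubstituted alkyne. A barrier counts from the separated molecules; all energies are electronic, at ωB97M-V/def2-TZVP//B3LYP-D3(BJ)/def2-SVP in the gas phase. With 12.0 kcal/mol as their median, eight of ten of the card's barriers fall between 6.5 kcal/mol and 14.5 kcal/mol. Tried on its own members, each left out in turn, the median of the others misses the calculated barrier by 2.3 kcal/mol on the mean; 61% of these estimates lie within two kcal/mol. This reaction's own estimate, made without it, is 11.9 kcal/mol. Computed for this reaction itself, the barrier is 14.9 kcal/mol. The range of eight in ten of the card's barriers has this one over its upper end. The estimate missed by 3.0 kcal/mol, too low; that is larger than the card's mean error of 2.3 kcal/mol. At the saddle point, C4-C2 spans 2.07 Å to 2.28 Å over the card's middle eight tenths, is estimated at 2.20 Å and calculated at 2.19 Å; O6-C7 spans 2.02 Å to 2.32 Å over the card's middle eight tenths, is estimated at 2.12 Å and calculated at 2.18 Å.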